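`C[CH:3]=[N+:6]=[N-:1].C/[CH:4]=[CH:8]/CO`

Look at the ring of five atoms in which the bonds change: C3, N6, N1, C8 and C4. Three of them come from one partner and two from the other. Here is the step as drawn, with those atoms labelled: `C[CH:3]=[N+:6]=[N-:1].C/[CH:4]=[CH:8]/CO>>C[C@@H:3]1[N:6]=[N:1][C@@H:8](CO)[C@@H:4]1C`. The step drawn here, read from left to right, is a 1,3-dipolar cycloaddition of a diazo compound to an alkene.

Now read the drawing with me. In the left partner, C3 carries a methyl group and a hydrogen, and a double bond joins it to N6, which bears the positive formal charge. N6 is joined in turn to N1, the end nitrogen, which bears the negative formal charge. In the right partner, C4 and C8 share a double bond; C4 carries a methyl group, and C8 carries a hydroxymethyl group.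

Now compare the two sides of the arrow. Two bonds form: C3-C4 closes one side of the ring, and N1-C8 closes the other. C3-N6 drops to a single bond, and C4-C8 drops to a single bond. N6-N1 is drawn double on both sides. The product as drawn is a five-membered ring with a nitrogen-nitrogen double bond; the methyl groups stand on C3 and C4, and the hydroxymethyl group stands on C8.

Two conventions come in here: energies are given in electronic energy at B3LYP-D3(BJ)/def2-SVP in the gas phase and a barrier is counted from the complex of the two partners, unless something else is named; bond orders are Wiberg bond orders in the IAO basis. The drawing leaves open where the transition state lies, how high it stands and how far the forming bonds have come there. You can take these one at a time. The calculation gives the outline: the path runs in one stage.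

Where does the transition state lie? The transition state is reached at 38% of the stretch of the path in which the bonds change. The atoms to watch are C3, C4, N1 and C8: 38% into the stretch of the path in which the bonds change, the electronic energy at B3LYP-D3(BJ)/def2-SVP in the gas phase stands at 18.4 kcal/mol above the complex of the two partners; C3-C4 is 2.27 Å long (bond order 0.34), N1-C8 is 2.31 Å long (0.29).

How high is the climb? The calculation puts it at an 18.4 kcal/mol barrier at B3LYP-D3(BJ)/def2-SVP in the gas phase, in electronic energy, above the complex of the two partners. Beside it stands a 20.7 kcal/mol barrier at ωB97M-V/def2-TZVP//B3LYP-D3(BJ)/def2-SVP in the gas phase, in electronic energy, above the complex of the two partners.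

How far have the two forming bonds come at that saddle point? The two forming bonds have made 32% of their change in bond order at the transition state, on average: by that measure (under 40% early, over 60% late) it is early; where it lies on the way, in per cent of the stretch, is another measure.

Keep your eye on C3-C4 and N1-C8 on the other side of the barrier: 98% into the stretch of the path in which the bonds change, the electronic energy at B3LYP-D3(BJ)/def2-SVP in the gas phase stands at 22.5 kcal/mol below the complex of the two partners; C3-C4 is 1.61 Å long (bond order 0.94), N1-C8 is 1.65 Å long (0.89).

From the point at 98% of that stretch the energy has 6.9 kcal/mol yet to fall to the minimum at the product end of the path. In the calculation the step has a reaction energy of -29.4 kcal/mol at B3LYP-D3(BJ)/def2-SVP in the gas phase, in electronic energy, between the minima at the two ends of the path. With the geometries unchanged, a better level, ωB97M-V/def2-TZVP, gives this step a reaction energy of -37.3 kcal/mol.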